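Let us put the two dienes on the board, `[CH2:1]=[CH:5][C:6](=[CH2:4])CCC` and `[CH2:1]=[CH:5][C:6](=[CH2:4])Br`, each facing the same aldehyde, `[O:7]=[CH:9]C(F)F`. We see a difluoromethyl group on the carbonyl carbon C9 in both pairs. The one change stands on C6, which carries a propyl group in one member and a bromine in the other. C6 forms no new bond itself, but it sits directly beside C4, and C4 is a reacting atom. We write the propyl case out as `CCC[C:6]([CH:5]=[CH2:1])=[CH2:4].FC(F)[CH:9]=[O:7]>>CCC[C:6]1=[CH:5][CH2:1][O:7][C@@H:9](C(F)F)[CH2:4]1`. Reading the drawing, C4-C9 forms, C1-O7 forms, and a six-membered ring closes. C9-O7, C1-C5 and C4-C6 each drop to a single bond, and C6-C5 rises to a double bond.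

Now, what should a group on C6 do? The forecaster reasoned that the difluoromethyl group would make the aldehyde strongly electron poor, with the diene supplying the electrons. The forecaster expected the propyl group to push electron density into the diene as a weak donor and to put extra coefficient on C4. The forecaster expected the bromine to pull electron density inductively and to leave C4 less nucleophilic. It concluded that the propyl member should have the lower barrier, and it guessed a size for the gap as well.

Energies are given in electronic energy at ωB97M-V/def2-TZVP//B3LYP-D3(BJ)/def2-SVP in the gas phase and a barrier is counted from the separated molecules, unless something else is named. On the order of the two members, the blind forecast that the propyl member would have the lower barrier holds: the barrier in electronic energy above the separated molecules at ωB97M-V/def2-TZVP//B3LYP-D3(BJ)/def2-SVP in the gas phase for the propyl member, 17.0 kcal/mol, is lower than that for the bromo member, 19.0 kcal/mol. The blind forecast of 2.0 kcal/mol for the gap by which the propyl member would lie below the other, both barriers taken in electronic energy above the separated molecules at ωB97M-V/def2-TZVP//B3LYP-D3(BJ)/def2-SVP in the gas phase, came out exactly right, which counts as a hit. In the calculation, the barrier in electronic energy above the separated molecules at ωB97M-V/def2-TZVP//B3LYP-D3(BJ)/def2-SVP in the gas phase of the propyl member lies 2.0 kcal/mol below that of the bromo member.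

We turn now to the two transition states, and here charges are IAO charges and bond orders are Wiberg bond orders in the IAO basis, at B3LYP-D3(BJ)/def2-SVP. C4 is the reacting atom beside C6. The bonds to ask about are C4-C9 and then C1-O7. At the transition state of the bromo member, C4-C9 is further along than C1-O7, and at the transition state of the propyl member, C1-O7 is less advanced than C4-C9. On the position along the path, the transition state is early in both members.

Let us go through progress, charges and evenness on the reacting atoms. We find that the two members are about the same in the mean share of their change in bond order that the two forming bonds have made, the charge on C4, the charge on C1, the charge on C9, the charge on O7 and the synchronicity, all at the transition state.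

At the far end of the step stand the two rings, `CCCC1=CCO[C@@H](C(F)F)C1` and `FC(F)[C@@H]1CC(Br)=CCO1`, and for these the reaction energy in electronic energy between the separate, relaxed molecules of the two sides at ωB97M-V/def2-TZVP//B3LYP-D3(BJ)/def2-SVP in the gas phase for the bromo member, -34.7 kcal/mol, and that for the propyl member, -34.0 kcal/mol, are about the same. We close on the barriers from the geometry calculation: the barrier in electronic energy above the separated molecules at B3LYP-D3(BJ)/def2-SVP in the gas phase for the propyl member, 11.1 kcal/mol, is lower than that for the bromo member, 12.9 kcal/mol.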